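Student: Which bonds have to be made and broken in `[CH:6]#[N+:5][CH2-:1].CS[CH:8]=[CH2:9]>>CS[C@H:8]1[CH:6]=[N:5][CH2:1][CH2:9]1`, and what does the calculation give for its barrier?

Tutor: Two bonds have to be made, C6-C8 and C1-C9, and no bond has to be broken outright. As drawn, from left to right, this step is a 1,3-dipolar cycloaddition of a nitrile ylide to an alkene.

Take the two molecules one at a time. The nitrile ylide `[CH:6]#[N+:5][CH2-:1]` is a chain of three heavy atoms. C6 at one end carries one hydrogen and a triple bond to N5. N5 in the middle carries the formal positive charge. C1 at the other end is a methylene carbon with the formal negative charge.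

The alkene `CS[CH:8]=[CH2:9]` has two different carbons. C8 carries one hydrogen and a sulfur atom, and that sulfur carries a methyl group. C9 is the terminal methylene carbon, with two hydrogens and its double bond to C8.

Now pair the ends. C6 of the ylide bonds to C8, the carbon with the sulfur on it, and C1 bonds to C9, the methylene end of the alkene. Each end of the ylide takes one carbon of the double bond, and C8-C9 drops to a single bond.

The product `CS[C@H:8]1[CH:6]=[N:5][CH2:1][CH2:9]1` is a neutral five-membered ring of C8, C6, N5, C1 and C9, with no formal charges left. In that ring, C6 and N5 are joined by a double bond, and C6 keeps its one hydrogen. C8 bears one hydrogen and the methylthio group and is drawn as a stereocentre, while C1 and C9 are ring methylene carbons.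

Electronic energies in the gas phase, barriers from the separated molecules; both levels on geometries from B3LYP-D3(BJ)/def2-SVP. -6.5 kcal/mol: by so much this step's barrier moves from B3LYP/def2-SVP, 13.8 kcal/mol, to B3LYP-D3(BJ)/def2-SVP, 7.3 kcal/mol. Eight of ten of the 102 steps of its class computed alike show a move between -8.1 kcal/mol and -6.3 kcal/mol, with a median of -7.1 kcal/mol: this step lies inside that span. What to allow for on a next step of this class computed alike: 1.0 kcal/mol around the barrier at B3LYP/def2-SVP with the class's median added, as in eight of ten or more of these steps. Tried on this step: 6.7 kcal/mol expected, 7.3 kcal/mol found at B3LYP-D3(BJ)/def2-SVP: off by 0.6 kcal/mol, inside the allowance.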